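The groups on the reacting atoms can be read straight off the drawing: `C[N+:7](=[CH2:1])[N-:2]C(=O)C(F)(F)F.Clc1cccc([C:6]#[CH:3])c1>>C[N:7]1[CH2:1][CH:3]=[C:6](c2cccc(Cl)c2)[N:2]1C(=O)C(F)(F)F`. The step drawn here, read from left to right, is a 1,3-dipolar cycloaddition of an azomethine imine to an alkyne. Start with the azomethine imine, a three-atom chain running C1, N7, N2. C1 is a methylene end with two hydrogens, double-bonded to N7. N7 carries a methyl group and the formal positive charge. N2 hangs on N7 by a single bond, carries the formal negative charge, and bears a carbonyl group whose carbon holds a trifluoromethyl group. The alkyne is terminal: C3 carries one hydrogen, and C6 carries a phenyl ring with a chlorine meta to the triple bond. Two bonds form: C1-C3 joins the methylene end to the hydrogen-bearing alkyne carbon, and N2-C6 joins the acylated nitrogen to the aryl-bearing alkyne carbon. C1-N7 drops to a single bond, and C3-C6 goes from triple to double. The product is a neutral five-membered ring with its two nitrogens adjacent; in it N7 bears the methyl group, N2 the acyl group, C6 the aryl group and C3 its hydrogen, with the ring double bond between C3 and C6. Geometries from B3LYP-D3(BJ)/def2-SVP; on them electronic energies in the gas phase, barriers from the separated molecules. The barrier of this step: 4.6 kcal/mol at B3LYP-D3(BJ)/def2-SVP; 12.2 kcal/mol at ωB97M-V/def2-TZVP; the move, +7.6 kcal/mol. Computed alike, 392 steps of its class show a median move of +5.2 kcal/mol; eight of ten moves range from +4.0 kcal/mol to +6.7 kcal/mol: this step lies over the upper end of that span. The ωB97M-V/def2-TZVP barrier of a next step computed alike is estimated from its B3LYP-D3(BJ)/def2-SVP barrier by adding the class's median, and 1.5 kcal/mol is the allowance: eight of ten or more of the steps counted came within the allowance. By themselves this step's two barriers differ by 7.6 kcal/mol; with the median added the sum reads 9.8 kcal/mol and misses by 2.4 kcal/mol: outside the allowance. This step is one of the 392 steps counted.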